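`N#C[C:9]#[N+:5][O-:2].COC(=O)[C:1](OC(C)=O)=[CH2:6]`

Which bonds have to be made and broken among the labelled atoms C9, N5, O2, C1 and C6 is read from the reaction as drawn: `N#C[C:9]#[N+:5][O-:2].COC(=O)[C:1](OC(C)=O)=[CH2:6]>>COC(=O)[C@:1]1(OC(C)=O)[O:2][N:5]=[C:9](C#N)[CH2:6]1`. The step drawn here, read from left to right, is a 1,3-dipolar cycloaddition of a nitrile oxide to an alkene.

The nitrile oxide `N#C[C:9]#[N+:5][O-:2]` is an open chain of atoms: a cyano group on C9, a triple bond from C9 to N5, and O2 on N5 as the end of the chain. N5 carries the formal positive charge and O2 the formal negative charge. The alkene `[CH2:6]=[C:1](OC(C)=O)C(=O)OC` has a methylene end, C6, joined by a double bond to C1. C1 carries two groups, a methyl ester through its carbonyl carbon and an acetoxy group through its oxygen. Two new bonds stand on the product side. C9-C6 joins the carbon of the nitrile oxide to the methylene end of the alkene, and O2-C1 joins the oxygen of the nitrile oxide to the alkene carbon that bears both groups. The drawing has no pair of bonded atoms that stands apart on the product side. C6-C1 drops to a single bond, and C9-N5 is drawn as a double bond in the product. The product `COC(=O)[C@@:1]1(OC(C)=O)[CH2:6][C:9](C#N)=[N:5][O:2]1` is a ring of five atoms, O2, N5, C9, C6 and C1, and carries no formal charges. In this ring C9 bears the cyano group, and C6 is a methylene group between C9 and C1. C1 now has four different substituents, O2, C6, the ester and the acetoxy group, and it is a stereocentre, drawn in one configuration.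

Each reaction energy is taken between the separate, relaxed molecules of the two sides; electronic energies in the gas phase are used throughout; the geometries come from B3LYP-D3(BJ)/def2-SVP and stay the same at both levels. From B3LYP-D3(BJ)/def2-SVP to ωB97M-V/def2-TZVP this step's reaction energy goes from -43.6 kcal/mol to -54.8 kcal/mol; that is a shift of -11.2 kcal/mol. Among the 1,539 steps counted for this class, shifts run from -9.6 kcal/mol to -5.8 kcal/mol in eight cases of ten, with a median of -7.2 kcal/mol; this step is among those counted and lies under that span. On a further step of the class, take 7.2 kcal/mol off the value at B3LYP-D3(BJ)/def2-SVP, and the result estimates its reaction energy at ωB97M-V/def2-TZVP, allowing 2.4 kcal/mol, as far as that span reaches from the median; the margin is on the shift between the two levels alone, not on how accurate either level is. For this step the rule yields -43.6 kcal/mol less 7.2 kcal/mol, that is -50.8 kcal/mol, where ωB97M-V/def2-TZVP gives -54.8 kcal/mol; 4.0 kcal/mol apart, outside the margin.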